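Start with what sits where. In the drawing `FC(F)(F)/[CH:4]=[CH:6]/[CH:5]=[CH2:1].O=C1C=CC(=O)[CH:3]=[C:7]1F>>O=C1C=CC(=O)[C@H:3]2[CH2:1][CH:5]=[CH:6][C@@H:4](C(F)(F)F)[C@@:7]12F` the trifluoromethyl group stands on C4, one end of the diene, and the other end, C1, is a bare methylene. On the quinone ring, fluorine stands on C7 and C3 carries a hydrogen, and each of these two carbons has a carbonyl group next to it. C1-C3 forms and C4-C7 forms. C5-C6 rises to a double bond. C1-C5 drops to a single bond, C6-C4 drops to a single bond, and C3-C7 drops to a single bond.

As drawn, from left to right, this step is a Diels-Alder reaction.

The forecaster reasoned that the trifluoromethyl group would draw electron density out of the diene. An electron-poor diene with an electron-poor quinone should have a wider frontier orbital gap and so a raised barrier. The forecaster also expected a penalty from pairing the two substituted carbons C4 and C7. Pi bonds turning into sigma bonds should make the step strongly exothermic. The forecaster thought the quinone's lost conjugation would shrink that gain. A new fluorinated quaternary carbon beside the trifluoromethyl carbon should shrink it further.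

For what follows, energies are given in electronic energy at ωB97M-V/def2-TZVP//B3LYP-D3(BJ)/def2-SVP in the gas phase, unless something else is named, and a barrier is counted from the separated molecules. The calculation gives an 18.2 kcal/mol barrier in electronic energy above the separated molecules at ωB97M-V/def2-TZVP//B3LYP-D3(BJ)/def2-SVP in the gas phase. The blind forecast of 17.0 kcal/mol for the barrier in electronic energy above the separated molecules at ωB97M-V/def2-TZVP//B3LYP-D3(BJ)/def2-SVP in the gas phase was 1.2 kcal/mol too low, which counts as a hit.

The count can start elsewhere too, and the climb then comes out as a 20.2 kcal/mol barrier in electronic energy above the complex of the two partners at ωB97M-V/def2-TZVP//B3LYP-D3(BJ)/def2-SVP in the gas phase. The same comparison of the two starting points can be made at the level of the geometries. Counted from the complex of the two partners the barrier in electronic energy at B3LYP-D3(BJ)/def2-SVP in the gas phase is 4.7 kcal/mol higher than counted from the separated molecules. Keep basis-set superposition in mind: with a double-zeta basis, partners that sit close use each other's basis functions, so the complex and the saddle point both come out a few kcal/mol too low relative to the separated molecules.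

Now keep the geometries and change only the method. With the saddle point and the minima on both sides kept as optimised at B3LYP-D3(BJ)/def2-SVP, the barrier in electronic energy above the separated molecules in the gas phase comes to 10.7 kcal/mol at B3LYP-D3(BJ)/def2-SVP, 23.6 kcal/mol at B3LYP/6-31G(d), 20.5 kcal/mol at ωB97X-D/def2-TZVP and 18.2 kcal/mol at ωB97M-V/def2-TZVP. Taken one at a time, in electronic energy in the gas phase, the change from B3LYP-D3(BJ)/def2-SVP to B3LYP/6-31G(d)//B3LYP-D3(BJ)/def2-SVP raises the barrier, counted from the separated molecules, by 12.9 kcal/mol. In the same way, in electronic energy in the gas phase, the change from B3LYP-D3(BJ)/def2-SVP to ωB97X-D/def2-TZVP//B3LYP-D3(BJ)/def2-SVP raises the barrier, counted from the separated molecules, by 9.8 kcal/mol.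

Last comes the surrounding medium. Acetonitrile goes first: going from the gas phase to a conductor-like polarizable continuum model of acetonitrile at B3LYP-D3(BJ)/def2-SVP, in electronic energy, lowers the barrier, counted from the separated molecules, by 1.8 kcal/mol. The second model of it gives this: going from the gas phase to the SMD (solvation model based on density) continuum model of acetonitrile at B3LYP-D3(BJ)/def2-SVP, in electronic energy, lowers the barrier, counted from the separated molecules, by 1.7 kcal/mol. Toluene comes next: going from the gas phase to a conductor-like polarizable continuum model of toluene at B3LYP-D3(BJ)/def2-SVP, in electronic energy, moves the barrier, counted from the separated molecules, by 0.9 kcal/mol, which counts as about the same. Its second model stands beside that: going from the gas phase to the SMD (solvation model based on density) continuum model of toluene at B3LYP-D3(BJ)/def2-SVP, in electronic energy, moves the barrier, counted from the separated molecules, by 0.2 kcal/mol, which counts as about the same.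

The step ends at the bicyclic product `O=C1C=CC(=O)[C@@]2(F)[C@@H]1CC=C[C@H]2C(F)(F)F`. The path has a reaction energy of -40.0 kcal/mol in electronic energy between the minima at the two ends of the path at ωB97M-V/def2-TZVP//B3LYP-D3(BJ)/def2-SVP in the gas phase. The same path also has a reaction energy of -36.5 kcal/mol in electronic energy between the minima at the two ends of the path at B3LYP-D3(BJ)/def2-SVP in the gas phase. The step comes with a reaction energy of -42.0 kcal/mol in electronic energy between the separate, relaxed molecules of the two sides at ωB97M-V/def2-TZVP//B3LYP-D3(BJ)/def2-SVP in the gas phase. The blind forecast of -30.0 kcal/mol for the reaction energy in electronic energy between the separate, relaxed molecules of the two sides at ωB97M-V/def2-TZVP//B3LYP-D3(BJ)/def2-SVP in the gas phase was 12.0 kcal/mol too high.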